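`c1ccc([C:4]2=[N:5][C@H:2](c3ccncc3)[CH2:8]2)cc1`

C8-C2, C8-C4, N5-C2 and C4-N5 are the four bonds to watch in this reaction: `c1ccc([C:4]2=[N:5][C@H:2](c3ccncc3)[CH2:8]2)cc1>>c1ccc([C:4](/[N:5]=[CH:2]\c2ccncc2)=[CH2:8])cc1`. As drawn, from left to right, this step is a four-electron ring opening of a 1-azetine.

What do you have at the start? Read the left-hand structure and you find a four-membered ring of C4, N5, C2 and C8, with a double bond between C4 and N5 and three single bonds around the rest of the ring. The molecule is neutral, and no atom carries a formal charge.

What sits on those four ring atoms? C4 carries a phenyl group. C2 is a stereocentre with one hydrogen and a pyridyl group, attached through the ring carbon para to the pyridine nitrogen. C8 is a methylene carbon, joined to C2 on one side and to C4 on the other. N5 has its two ring bonds and no substituent.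

Now, which bonds change? C8-C2 breaks, and it is the one bond that is lost. Every other change lies between atoms that are already bonded to each other. C8-C4 rises to a double bond. N5-C2 rises to a double bond. C4-N5 drops to a single bond. You can count the hydrogens as well: two stay on C8 and one stays on C2, and no atom enters or leaves, so reactant and product are isomers.

What is new on the right-hand side? The ring is gone, and you have an open chain with a terminal methylene at C8 and two double bonds joined through C4-N5. C2 is no longer a stereocentre, and as drawn, C4 and the pyridyl group stand cis across the new double bond at N5-C2.

Both barriers count from the reactant at its lowest located minimum, at B3LYP-D3(BJ)/def2-SVP, with geometries and harmonic frequencies of that level, as an ideal gas at 298.15 K and 1 atm; in this class one molecule passes through the saddle point. A Gibbs free energy of activation adds to the electronic barrier the changes in zero-point energy, thermal enthalpy and, times minus the temperature, entropy. This reaction's barrier: 34.9 kcal/mol in electronic energy, 33.5 kcal/mol in free energy; the correction is -1.4 kcal/mol. 329 reactions of the class are counted: their median correction is -1.6 kcal/mol, and four of five run from -2.4 kcal/mol to -1.1 kcal/mol; here it lies inside that range. For a further reaction of the class: its electronic barrier less 1.6 kcal/mol, margin 0.8 kcal/mol: enough in at least four of five counted reactions. For this reaction the median correction gives 33.3 kcal/mol, the computed barrier 33.5 kcal/mol: a gap of 0.2 kcal/mol, inside the margin.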